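`c1cc(C2CC2)c[n:9]c1.C[C:2]1(C(F)(F)F)[O:3][O:8]1`

C2 belongs to a three-membered ring with O3 and O8, and it also carries a methyl group and a trifluoromethyl group. N9 is the nitrogen of a pyridine ring, and a cyclopropyl group sits on the ring carbon next but one to N9. The step as drawn is `c1cc(C2CC2)c[n:9]c1.C[C:2]1(C(F)(F)F)[O:3][O:8]1>>c1cc(C2CC2)c[n+:9]([O-:3])c1.C[C:2](C(F)(F)F)=[O:8]`. As drawn, from left to right, this step is an oxidation of a pyridine at nitrogen to its N-oxide by a dioxirane. N9-O3 forms, O3-O8 breaks, O3-C2 breaks, and O8-C2 rises to a double bond.

From the structures one would expect the trifluoromethyl group to make the ring oxygens strongly electrophilic, and the methyl group on C2 should not undo that pull. The cyclopropyl group was expected to make the nitrogen lone pair a little more available. The pyridine nitrogen should still be a softer, less basic nucleophile than an aliphatic amine, and the barrier should not be negligible. The forecaster reasoned that a fairly polar transition state would have no solvent to ease its developing charges. The forecaster expected the opening of the three-membered peroxide to pay for much of the step. A weak oxygen-oxygen bond should give way to a strong carbonyl double bond, and a reasonably strong nitrogen-oxygen bond should add to that gain. The trifluoromethyl ketone should trim the energy released slightly. The step should still run downhill.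

For the numbers that follow, unless something else is named, an energy here is an electronic energy at ωB97M-V/def2-TZVP on geometries from B3LYP-D3(BJ)/def2-SVP in the gas phase and a barrier is counted from the separated molecules. The calculation finds a barrier that comes to 11.8 kcal/mol above the separated molecules, in electronic energy at ωB97M-V/def2-TZVP//B3LYP-D3(BJ)/def2-SVP in the gas phase. The blind forecast of 12.0 kcal/mol for the barrier in electronic energy above the separated molecules at ωB97M-V/def2-TZVP//B3LYP-D3(BJ)/def2-SVP in the gas phase proved 0.2 kcal/mol too high, which counts as a hit.

Counting zero-point energy leads to a barrier that comes to 12.1 kcal/mol above the separated molecules, in electronic energy with zero-point energy at ωB97M-V/def2-TZVP//B3LYP-D3(BJ)/def2-SVP in the gas phase. The enthalpy of activation is the heat content of the saddle point minus that of the separated molecules, with zero-point and thermal energy included. This quantity appears as a barrier that comes to 12.1 kcal/mol above the separated molecules, in enthalpy at ωB97M-V/def2-TZVP//B3LYP-D3(BJ)/def2-SVP in the gas phase. Next comes a barrier that comes to 24.5 kcal/mol above the separated molecules, in free energy (harmonic, 1 atm) at ωB97M-V/def2-TZVP//B3LYP-D3(BJ)/def2-SVP in the gas phase. The barrier, counted from the separated molecules, rises by 12.7 kcal/mol when free energy (harmonic, 1 atm) takes the place of electronic energy at B3LYP-D3(BJ)/def2-SVP in the gas phase. A separate treatment of the low modes yields a barrier that comes to 25.7 kcal/mol above the separated molecules, in free energy (low modes after Grimme, 1 atm) at ωB97M-V/def2-TZVP//B3LYP-D3(BJ)/def2-SVP in the gas phase. The change of standard state, applied to the harmonic treatment, yields a barrier that comes to 22.6 kcal/mol above the separated molecules, in free energy (harmonic, 1 M) at ωB97M-V/def2-TZVP//B3LYP-D3(BJ)/def2-SVP in the gas phase. With both changes in place, the calculation reaches a barrier that comes to 23.8 kcal/mol above the separated molecules, in free energy (low modes after Grimme, 1 M) at ωB97M-V/def2-TZVP//B3LYP-D3(BJ)/def2-SVP in the gas phase.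

The path closes with a reaction energy that comes to -31.7 kcal/mol between the minima at the two ends of the path, in electronic energy at ωB97M-V/def2-TZVP//B3LYP-D3(BJ)/def2-SVP in the gas phase. It also shows a reaction energy that comes to -37.9 kcal/mol between the minima at the two ends of the path, in electronic energy at B3LYP-D3(BJ)/def2-SVP in the gas phase. The step has a reaction energy that comes to -28.4 kcal/mol between the separate, relaxed molecules of the two sides, in electronic energy at ωB97M-V/def2-TZVP//B3LYP-D3(BJ)/def2-SVP in the gas phase. The blind forecast of -52.0 kcal/mol for the reaction energy in electronic energy between the separate, relaxed molecules of the two sides at ωB97M-V/def2-TZVP//B3LYP-D3(BJ)/def2-SVP in the gas phase proved 23.6 kcal/mol too low.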